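`C[Si](C)(C)Cc1ccc[n:8][c:1]1[N:4]=[N+:2]=[N-:9]>>C[Si](C)(C)Cc1ccc[n:8]2[c:1]1[n:4][n:2][n:9]2`

`CC(=O)N(C)c1ccc[n:8][c:1]1[N:4]=[N+:2]=[N-:9]>>CC(=O)N(C)c1ccc[n:8]2[c:1]1[n:4][n:2][n:9]2`

Read from left to right, both reactions drawn here are of one class: each is an azide-tetrazole ring closure.

One substituent is all that separates the (trimethylsilyl)methyl member from the acetyl(methyl)amino member. In the (trimethylsilyl)methyl member, a methylene joins the pyridine ring to a silicon that carries three methyl groups. In the acetyl(methyl)amino member, an amide nitrogen is bonded straight to the ring and carries one methyl and one acetyl group. The rest of the drawing is the same in both: each starting material is a pyridine with an azide on C1, the ring carbon beside the ring nitrogen N8. The azide chain runs N4, N2, N9, with N4 on C1 and N9 at the free end. In both reactions the free end bonds to the ring nitrogen: N8-N9 forms, and no bond breaks as drawn. C1-N4 gains double-bond character. The changed group stands on the ring carbon next to C1, which has N8 on its other side. That carbon neither gains nor loses a bond in the drawing. Each product has a five-membered ring of four nitrogens and one carbon, fused to the six-membered pyridine ring. The substituent stays on its carbon, untouched.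

All barriers here are electronic energies from one level, B3LYP-D3(BJ)/def2-SVP; two barriers that lie 1.0 kcal/mol or less apart count as too close to call; one set of geometries, from the gas phase, serves both media; both members' barriers are counted from the reactant at its lowest located minimum.

In the gas phase the calculation gives 20.0 kcal/mol for the (trimethylsilyl)methyl member and 21.1 kcal/mol for the acetyl(methyl)amino member: the (trimethylsilyl)methyl member has the lower barrier, by 1.1 kcal/mol.

In a conductor-like polarizable continuum model of acetonitrile the barrier is 19.6 kcal/mol for the (trimethylsilyl)methyl member and 21.0 kcal/mol for the acetyl(methyl)amino member, a gap of 1.4 kcal/mol with the (trimethylsilyl)methyl member as the lower.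

The change from the gas phase to the conductor-like model of acetonitrile moves the (trimethylsilyl)methyl member's barrier by -0.4 kcal/mol and the acetyl(methyl)amino member's by -0.1 kcal/mol; the gap, the acetyl(methyl)amino member's barrier less the (trimethylsilyl)methyl member's, goes from +1.1 kcal/mol to +1.4 kcal/mol: a move of 0.3 kcal/mol.

With 442 pairs of 386 reactions of this class counted, a gap moves by 0.3 kcal/mol in the median where a barrier moves by 1.0 kcal/mol (sizes alone), and by 0.5 kcal/mol or less in eight pairs of ten; among the 85 pairs with a called gap in the gas phase the order is the same in the conductor-like model of acetonitrile for 62, the other way round for none and too close to call for 23; this pair is one of those counted.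

If a further pair of this class is in question, the gap in the gas phase carries over to the conductor-like model of acetonitrile as it is, within 0.5 kcal/mol in eight cases of ten; a barrier by itself moves by 1.0 kcal/mol in the median, at least twice as far as a gap (0.3 kcal/mol); none of these numbers says how accurate the continuum model is.

Here the gap moves by 0.3 kcal/mol, which is within the allowance of 0.5 kcal/mol; and the order stands: the lower barrier is the (trimethylsilyl)methyl member's in the gas phase and in the conductor-like model of acetonitrile.

How often such an estimate holds was counted on some computed cases of the class; for further cases it may hold less often.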